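Question: which bonds change in the step `Cl[C:3](=[CH2:1])[CH:6]=[O:5].C1CO[CH:8]=[CH:9]C1>>Cl[C:3]1=[CH:6][O:5][C@@H:9]2CCCO[C@@H:8]2[CH2:1]1`, and what margin belongs on a further step of its class?

C1-C8 and O5-C9 are the two new bonds, and no bond breaks outright. C1-C3, C6-O5 and C8-C9 each drop to a single bond, and C3-C6 rises to a double bond. As drawn, from left to right, this step is a hetero-Diels-Alder reaction of a heterodiene with an alkene.

The heterodiene, `[CH2:1]=[C:3](Cl)[CH:6]=[O:5]`, is an aldehyde: O5 is the carbonyl oxygen, C6 the carbonyl carbon with its one hydrogen, C3 carries a chlorine atom, and C1 is a methylene end. The alkene, `[CH:9]1=[CH:8]OCCC1`, is a cyclic enol ether with six ring atoms: C8 is bonded to the ring oxygen, C9 to a ring methylene carbon, and each of the two carries one hydrogen. The product, `Cl[C:3]1=[CH:6][O:5][C@@H:9]2CCCO[C@@H:8]2[CH2:1]1`, is a bicycle of two six-membered rings that share C8 and C9. One of these is the ether ring of the alkene. The other is new and runs through C1, C3, C6, O5, C9 and C8, with the chlorine atom on C3. C8 and C9, each a stereocentre as drawn, hold one oxygen atom apiece.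

The comparison is of electronic energies in the gas phase; each reaction energy is taken between the separate, relaxed molecules of the two sides; the two levels differ in how the energy is computed, not in the structures: the geometries are those of B3LYP-D3(BJ)/def2-SVP. This step's reaction energy is -31.3 kcal/mol at B3LYP-D3(BJ)/def2-SVP and -24.6 kcal/mol at B3LYP-D3(BJ)/def2-TZVP: the reaction energy shifts by +6.7 kcal/mol. In this class, with 174 steps counted, the shift has its median at +7.1 kcal/mol; +6.6 kcal/mol to +7.9 kcal/mol holds eight of ten; among those counted, this step lies inside that span. With a further step of this class in hand, the reaction energy at B3LYP-D3(BJ)/def2-TZVP is estimated as the one at B3LYP-D3(BJ)/def2-SVP plus 7.1 kcal/mol, allowing 0.8 kcal/mol (how far that span reaches from its median); it is the shift's spread that the margin measures: how near either level comes to the true value is another matter. Applied to this step, the rule turns -31.3 kcal/mol into -24.2 kcal/mol (plus 7.1 kcal/mol), against -24.6 kcal/mol at B3LYP-D3(BJ)/def2-TZVP, a gap of 0.4 kcal/mol, inside the margin.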